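Start with the drawing: `c1(NC(c2ccc(cc2)-[c:2]2[n:7][n:5][c:6](C)[n:8][n:10]2)=O)ncnc2n(-c3ccccc3C)cnc21.[CH2:4]=[CH:1]OC>>c1cc(C(Nc2ncnc3n(-c4ccccc4C)cnc32)=O)ccc1[C@@:2]12[N:7]=[N:5][C@@:6]([N:8]=[N:10]2)(C)[C@@H:1](OC)[CH2:4]1`. On the ring, C2 carries a benzene ring with an amide at its para position, and C6 carries a methyl group. C2 is joined to N7 and N10, and C6 is joined to N5 and N8. On the alkene, C1 carries the methoxy group and C4 is a plain methylene end.

This is a cycloaddition of an alkene to a tetrazine, as far as the bicycle that still holds nitrogen.

C2-C4 and C6-C1 are the new bonds, and C4-C1 turns into a single bond. In the product N5-N7 and N10-N8 are double bonds, and C2 and C6 are bridgeheads joined by a two-carbon link and two nitrogen bridges.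

The forecaster was given the drawings, the changing bonds, the method and the questions, but no number. The forecaster reasoned that the methoxy group would push electron density onto C4. The forecaster thought C2 would be the more electrophilic carbon because the aryl ring would withdraw mildly, but that reasoning is mistaken, as a π acceptor on C2 tends to make the far carbon, C6, the more electrophilic one. It reasoned that the methyl group on C6 would donate slightly. The forecaster expected C2-C4 to be fairly advanced at the transition state, and it expected C6-C1 to be much longer. The forecaster judged the tetrazine moderately reactive, and it judged the vinyl ether a moderately good partner.

How high is the climb?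

A neural network potential named OrbMol v2 provided energies and structures. The potential imitates ωB97M-V with def2-TZVPD. Energies and geometries both include a correction from a small network taught on similar steps at the potential's target DFT level.

Now the transition state. The computed structure has C2-C4 at 2.00 Å and C6-C1 at 2.20 Å at the transition state. The forecast of 2.08 Å for C2-C4 lay 0.08 Å too long. The forecast of 2.48 Å for C6-C1 came out 0.28 Å too long.

How far have the bonds changed in that structure? GFN2-xTB provided both the charges and the Wiberg bond orders. The two new bonds show a bond order of 0.40 for C2-C4 at the transition state and a bond order of 0.26 for C6-C1. The alkene bond stands at a bond order of 1.44 for C4-C1. The two nitrogen pairs show a bond order of 1.54 for N5-N7 and a bond order of 1.56 for N10-N8.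

Which molecule gives electrons? The methyl vinyl ether has given up electron density at the transition state, and the substrate has taken up electron density at the saddle point.

The measure is gas-phase electronic energy, from the separate molecules.

This step has a barrier of 15.4 kcal/mol. The blind forecast of 10.0 kcal/mol for the barrier turned out 5.4 kcal/mol too low. For the step as a whole, the computation shows a -16.8 kcal/mol reaction energy between the separated, relaxed molecules of both sides. The barrier is that of a single starting conformer.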